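What has to happen between `[BH3-:6][NH3+:3]` and `c1ccc(/[CH:2]=[N:5]/c2ccoc2)cc1`? Two bonds form, H3-N5 and H6-C2. Two bonds break, H3-N3 and B6-H6. As drawn, C2-N5 drops to a single bond and B6-N3 loses its formal charges. H3 starts on the nitrogen N3 and H6 on the boron B6, and they end on the nitrogen and the carbon of the imine. The products are `BN` and `c1ccc(CNc2ccoc2)cc1`.

A sceptic asks what a barrier for this double hydrogen transfer means before any number is named. At which level were the structures found, and from which zero is the height counted? To settle that, energies are given in electronic energy at B3LYP-D3(BJ)/def2-SVP in the gas phase, unless something else is named, and a barrier is counted from the separated molecules. The saddle point and the minima on both sides were optimised at that level; every further level is a single point on those geometries.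

How high is the saddle point at the geometry's own level? The optimised structures yield a barrier of 5.5 kcal/mol in electronic energy above the separated molecules at B3LYP-D3(BJ)/def2-SVP in the gas phase. And what is released over the whole step? Between the two sides the calculation finds a reaction energy of -24.9 kcal/mol in electronic energy between the separate, relaxed molecules of the two sides at B3LYP-D3(BJ)/def2-SVP in the gas phase.

What does the same functional give with the other basis set? There the result is a barrier of 9.9 kcal/mol in electronic energy above the separated molecules at B3LYP-D3(BJ)/def2-TZVP//B3LYP-D3(BJ)/def2-SVP in the gas phase. As for the shift, set against B3LYP-D3(BJ)/def2-SVP, B3LYP-D3(BJ)/def2-TZVP//B3LYP-D3(BJ)/def2-SVP raises the barrier, counted from the separated molecules, by 4.4 kcal/mol, both in electronic energy in the gas phase. For the whole step this level has a reaction energy of -24.2 kcal/mol in electronic energy between the separate, relaxed molecules of the two sides at B3LYP-D3(BJ)/def2-TZVP//B3LYP-D3(BJ)/def2-SVP in the gas phase.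

What remains to be asked is the third level, with its own functional and its own basis set. Its single points come to a barrier of 8.7 kcal/mol in electronic energy above the separated molecules at M06-2X/6-31G(d)//B3LYP-D3(BJ)/def2-SVP in the gas phase. The step as a whole has a reaction energy of -24.7 kcal/mol in electronic energy between the separate, relaxed molecules of the two sides at M06-2X/6-31G(d)//B3LYP-D3(BJ)/def2-SVP in the gas phase. How does its barrier stand against the starting value? Here, set against B3LYP-D3(BJ)/def2-SVP, M06-2X/6-31G(d)//B3LYP-D3(BJ)/def2-SVP raises the barrier, counted from the separated molecules, by 3.2 kcal/mol, both in electronic energy in the gas phase.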